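Which groups sit on or next to the reacting atoms in `CN(C)C(=O)[CH:9]=[N+:7]=[N-:8].C/[CH:2]=[CH:1]/C=O>>CN(C)C(=O)[C@@H:9]1[N:7]=[N:8][C@@H:1](C=O)[C@@H:2]1C`? The diazo compound `CN(C)C(=O)[CH:9]=[N+:7]=[N-:8]` carries a dimethylamide group on C9, joined through the amide carbonyl carbon, and C9 also bears one hydrogen. C9 is doubly bonded to N7, which carries the formal positive charge. N7 is doubly bonded to the terminal atom N8, which carries the formal negative charge.

What does the other molecule bring? The alkene `C/[CH:2]=[CH:1]/C=O` is an aldehyde with its carbon-carbon double bond between C1 and C2. C1 bears the aldehyde group and one hydrogen, C2 bears a methyl group and one hydrogen, and the double bond is drawn trans.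

The step drawn here, read from left to right, is a 1,3-dipolar cycloaddition of a diazo compound to an alkene.

Which atoms of the two molecules become joined? Two bonds form. C9-C2 joins the diazo carbon to the alkene carbon that carries the methyl group. N8-C1 joins the terminal nitrogen to the alkene carbon that carries the aldehyde group.

What becomes of the multiple bonds at the carbon atoms? C9-N7 drops to a single bond. C2-C1 drops to a single bond as well.

What is new in the product `C[C@H:2]1[C@H:1](C=O)[N:8]=[N:7][C@H:9]1C(=O)N(C)C`? It holds a five-membered ring of C9, N7, N8, C1 and C2, closed by the two new bonds. N7 and N8 stand side by side in that ring, doubly bonded as drawn, with neither formal charge left. C9, C1 and C2 each keep their group and their hydrogen, and each is now drawn as a stereocentre.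

Electronic energies in the gas phase, barriers from the separated molecules; both levels on geometries from B3LYP-D3(BJ)/def2-SVP. At B3LYP-D3(BJ)/def2-SVP this step's barrier is 9.4 kcal/mol, at B3LYP-D3(BJ)/def2-TZVP 13.5 kcal/mol: a move by +4.1 kcal/mol. The class's own record, 633 steps computed alike: a median move of +2.9 kcal/mol, eight of ten from +2.1 kcal/mol to +4.3 kcal/mol: this step lies inside that span. For a next step of this class computed alike: add the class's median to the barrier at B3LYP-D3(BJ)/def2-SVP and allow for 1.4 kcal/mol: so near the sum came to the barrier at B3LYP-D3(BJ)/def2-TZVP in eight of ten or more of these steps. On this step itself 9.4 kcal/mol with the median added gives 12.3 kcal/mol, 1.2 kcal/mol from the 13.5 kcal/mol at B3LYP-D3(BJ)/def2-TZVP: within that allowance.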